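In `C=[CH:8]C.[H]/[N:4]=[CH:7]/[CH:2]=[C:3]=[O:5]>>C=[C:8](C)[C:3](=[O:5])/[CH:2]=[CH:7]\[NH2:4]`, a methyl group and a methylene end sit on C8 beside H8, and the ketene carbon C3 sits next to C2, which is joined through C7 to the imine nitrogen N4. The bonds that change in this step: a carbon-carbon bond forms, a hydrogen-nitrogen bond forms, a carbon-hydrogen bond breaks, a carbon-carbon single bond becomes a double bond, a carbon-carbon double bond becomes a single bond and a carbon-nitrogen double bond becomes a single bond; the members of its class, steps that start from two molecules, drawn from a public data set and recomputed here, share this pattern. For the class it counts which bonds change and which of them share an atom, nothing else in the molecules; no member has more than 9 non-hydrogen atoms.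

What are the two molecules? One is propene: C8 is its central carbon, doubly bonded to the methylene end and singly bonded to the methyl group and to H8. The other is a ketene and an imine in one chain: O5 is doubly bonded to C3, C3 is doubly bonded to C2, C2 is singly bonded to C7, and C7 is doubly bonded to N4. C2 and C7 each bear one hydrogen, and N4 bears one of its own.

Which atoms take new partners? The C8-H8 bond breaks, and the new C3-C8 bond forms. H8 ends on N4, where N4-H8 forms.

What changes along the chain? C3-C2 drops to a single bond, C2-C7 rises to a double bond, and N4-C7 drops to a single bond.

Which atoms make up the ring at the saddle point? C3, C8, H8, N4, C7 and C2 form a six-membered ring there, and O5 lies outside it.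

What is new in the product, `C=[C:8](C)[C:3](=[O:5])/[CH:2]=[CH:7]\[NH2:4]`? C3 is a ketone carbon between C2 and C8, and N4 is an amino nitrogen bearing two hydrogens.

Measured from the separated molecules, the two barriers share one level, B3LYP-D3(BJ)/def2-SVP, which also gave geometries and harmonic frequencies; each gas counts as ideal, 1 atm, 298.15 K; in this class two molecules meet at the saddle point. From electronic to Gibbs free energy a barrier adds three changes: zero-point energy, thermal enthalpy, and entropy times minus the temperature. The electronic barrier of this step, 21.9 kcal/mol, becomes 33.1 kcal/mol in free energy: the correction amounts to +11.2 kcal/mol. By itself the entropy term is +12.9 kcal/mol: two molecules that moved freely are one unit at the saddle point, and that motion is now vibration. The class is counted over 48 steps: their median correction is +10.1 kcal/mol, and four in five of them fall between +8.0 kcal/mol and +11.2 kcal/mol; the step told here lies at the upper end of that range. The rule to carry over: electronic barrier plus 10.1 kcal/mol gives the barrier in free energy, within 2.1 kcal/mol for at least four in five counted steps. 21.9 kcal/mol plus 10.1 kcal/mol makes 32.0 kcal/mol; computed: 33.1 kcal/mol; the gap, 1.1 kcal/mol, lies inside the margin. On the same geometries the more reliable ωB97M-V/def2-TZVP gives this step an electronic barrier of 32.4 kcal/mol.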